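What changes in this step, atom by atom, and what margin do I keep on a further step of its class? Start with the groups on the reacting atoms, and keep the whole step in view as drawn: `CC(C)(C=O)[C:5]#[CH:3].C[S:8][OH:1]>>CC(C)(C=O)[C:5](=[CH2:3])[S@@:8](C)=[O:1]`. On the left stands `[CH:3]#[C:5]C(C)(C)C=O`: its alkyne end C3 carries one hydrogen, and C5 carries a carbon that bears two methyl groups and an aldehyde group. Its partner is `C[S:8][OH:1]`, where S8 carries a methyl group and O1, and O1 carries H1. The step drawn here, read from left to right, is a syn addition of a sulfenic acid to an alkyne over five centres, giving the vinyl sulfoxide. The product, `[CH2:3]=[C:5]([S@@:8](C)=[O:1])C(C)(C)C=O`, holds all the atoms of both molecules. Two bonds are new on that side, C3-H1 and C5-S8, and one is gone, O1-H1: H1 leaves O1 and passes to C3. C3-C5, drawn triple on the left, is drawn double on the right. C3 now carries two hydrogens, its original one and the former H1, as a methylene end. C5 carries S8, C3 and the carbon with the two methyl groups and the aldehyde group. S8 carries the methyl group, C5 and O1, drawn doubly bonded, and the drawing gives S8 a defined configuration. All energies are electronic energies in the gas phase; both levels are run on one set of geometries, from B3LYP-D3(BJ)/def2-SVP; each reaction energy is taken between the separate, relaxed molecules of the two sides. The reaction energy of this step is -18.5 kcal/mol at B3LYP/def2-SVP, -28.3 kcal/mol at B3LYP-D3(BJ)/def2-SVP: a shift of -9.8 kcal/mol. Within the class, over 289 counted steps, the shift has a median of -7.2 kcal/mol, eight of ten from -9.7 kcal/mol to -5.6 kcal/mol; this step is among those counted and lies under that span. For a further step of this class, the reaction energy at B3LYP-D3(BJ)/def2-SVP is estimated as the one at B3LYP/def2-SVP less 7.2 kcal/mol, with a margin of 2.5 kcal/mol (how far that span reaches from its median); what the margin covers is the shift's spread among the counted steps, not the error of either level. On this step: -18.5 kcal/mol less 7.2 kcal/mol gives -25.7 kcal/mol; at B3LYP-D3(BJ)/def2-SVP the calculation gives -28.3 kcal/mol, 2.6 kcal/mol away, outside the margin.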